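Let us begin at the reactant end of the path, with both molecules on the board and every drawn bond in place. On the left stands the sulfoxide `O=S(c1ncco1)c1ncco1`, and beside it the peracid `O=C(OO)C1CC1`; with the reacting atoms labelled, the whole step is drawn as `O=[S:1](c1ncco1)c1ncco1.C1CC1[C:7](=[O:9])[O:4][OH:5]>>O=[S:1](c1ncco1)(c1ncco1)=[O:5].C1CC1[C:7]([OH:9])=[O:4]`. As drawn, from left to right, this step is an oxidation of a sulfoxide to a sulfone by a peracid. The barrier is computed for the neutral sulfoxide and the neutral peracid in the gas phase, so it gives no rate, and this step alone does not show how a sulfoxide compares with its sulfide.

Now we go through the drawing atom by atom. S1 carries one oxygen and two five-membered rings, each ring holding a nitrogen and an oxygen. In the peracid, C7 is bonded to a three-membered carbon ring, carries O9 by a double bond and O4 by a single bond, and O4 is joined to O5, which bears H5. On the right-hand side, S1 carries O5 as a second oxygen, and O9 bears the former H5. So two bonds form, S1-O5 and H5-O9, and two break, O5-H5 and O5-O4. The drawing also shifts the carbon-oxygen bonds: C7-O9 drops to a single bond and O4-C7 rises to a double bond. What we want to find out is where the saddle point lies, how high it stands and in what sequence these bonds move.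

Unless the sentence names something else, read every energy as electronic energy at B3LYP-D3(BJ)/def2-SVP in the gas phase and every barrier as measured from the complex of the two partners. By bond order is meant the Wiberg bond order in the IAO basis, by charge the IAO charge.

Let us put the pointer on S1 and O5, then on H5 with O5 and O9. 3% into the stretch of the path in which the bonds change, the electronic energy at B3LYP-D3(BJ)/def2-SVP in the gas phase stands at 10.4 kcal/mol above the complex of the two partners; S1-O5 is 2.39 Å long (bond order 0.07), H5-O9 is 1.67 Å long (0.12), O5-H5 is 1.00 Å long (0.73), O5-O4 is 1.44 Å long (0.92).

Where does the transition state lie? The transition state lies at 51% of the stretch of the path in which the bonds change. How high does it stand? The calculation gives a 22.8 kcal/mol barrier at B3LYP-D3(BJ)/def2-SVP in the gas phase, in electronic energy, above the complex of the two partners. Beside that stands a 32.8 kcal/mol barrier at ωB97M-V/def2-TZVP//B3LYP-D3(BJ)/def2-SVP in the gas phase, in electronic energy, above the complex of the two partners.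

Is this saddle point early or late on the scale of bond order? At the transition state the four forming and breaking bonds stand, on average, at 31% of their change in bond order; under 40% counts as early and over 60% as late, so it is early; the per cent of the stretch measures something else, the place on the way. How do O5-O4 and the two bonds to H5 stand against each other at that point? O5-O4 is further along than O5-H5 at the transition state, and at the transition state, H5-O9 and O5-H5 are about equally far along. The path has a single stage.

We stay with O5 and with H5. Do these bonds change together or one after the other? Along the path O5-O4 changes before O5-H5, and along the path H5-O9 and O5-H5 change together.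

The pointer moves on along the path, back to S1 and O5, then to O5-O4 and to H5. 74% into the stretch of the path in which the bonds change, the electronic energy at B3LYP-D3(BJ)/def2-SVP in the gas phase stands at 16.0 kcal/mol above the complex of the two partners; S1-O5 is 1.78 Å long (bond order 0.72), H5-O9 is 1.32 Å long (0.38), O5-H5 is 1.19 Å long (0.47), O5-O4 is 2.06 Å long (0.21). The path goes on beyond the point at 74% of that stretch: the energy there is still 70.1 kcal/mol above the minimum at the product end of the path. The calculation finds a -54.1 kcal/mol reaction energy at B3LYP-D3(BJ)/def2-SVP in the gas phase, in electronic energy, between the minima at the two ends of the path. The def2-SVP basis is too small for the bonds of oxidised sulfur. This step's reaction energy is better taken from ωB97M-V/def2-TZVP, which on the same geometries gives -66.8 kcal/mol.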